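`FC(Oc1cc(cc(c1)-c1cc2N(S(=O)(c3cc(C(F)(F)F)ccc3)=O)[C@H]([CH2:1][C:5](=[O:4])[N:6]3[CH2:2]C4(COC4)[CH2:3]3)Cc2cc1)F)F`

I start with the rings. An indoline sits at the centre, its benzene ring fused to a ring that holds a nitrogen. That nitrogen carries a sulfonyl group, and the sulfonyl carries a second benzene ring bearing a trifluoromethyl group. The benzene half of the indoline carries a third benzene ring, with fluorine and difluoromethoxy on it. From the stereocentre beside the indoline nitrogen, methylene C1 leads to carbonyl carbon C5. C5 is bonded to N6 of an azetidine. The azetidine shares its far carbon with an oxetane, at a spiro junction.

`FC(Oc1cc(cc(c1)-c1cc2N(S(=O)(c3cc(C(F)(F)F)ccc3)=O)[C@H]([CH2:1][C:5](=[O:4])[N:6]3[CH2:2]C4(COC4)[CH2:3]3)Cc2cc1)F)F`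

I look at C5-N6. The step is a rotation around the carbon-nitrogen bond in a tertiary amide. C2 and C3 are the azetidine methylenes on N6, and the motion carries them past O4. The origin of the energies and coordinates is a neural network potential named OrbMol v2.

The forecaster reasoned that swapping two almost equivalent methylenes would leave the two ends close in energy, apart from distant contacts with the sulfonamide-bearing side chain. It took the barrier to come mainly from the lost donation of the nitrogen lone pair into the carbonyl. It judged that the tight azetidine angles would hold that lone pair nearer the nitrogen and let the nitrogen pyramidalise easily, weakening the planar form and helping the twisted one. It added a small inductive pull from the spiro oxetane. It saw little steric relief on rotation from the tied-back ring, and only mild crowding around C1, and these offset the effect slightly. It settled on a barrier a little below that of an ordinary dimethyl amide, with a pyramidal nitrogen at the transition state and C5-N6 stretched as the partial double bond was lost.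

Now the numbers. The measure is gas-phase electronic energy, from the first minimum. The path needs a climb of 19.1 kcal/mol to the saddle point. A single initial conformer lies behind the barrier. For the barrier the guess was 15.5 kcal/mol, 3.6 kcal/mol too low.

I compare the two ends. The end minus the start is 0.0 kcal/mol, too little to call one the lower. At the start C3 stands on the side of O4, and at the end C2 does.

Now the axis itself. At the saddle point C5-N6 comes to 1.43 Å; it is 1.34 Å at the start and 1.34 Å at the end. On the axis at the saddle point the forecaster gave 1.44 Å, which is 0.01 Å too long.

I turn to the geometry at N6. At the start the total of the bond angles around N6 is 358°, at the transition state about 320°, at the end 358°.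

Two torsions follow the swap. At the transition state the dihedral angle O4-C5-N6-C3 comes to 49°; it is about 10° at the start and about 175° at the end. The torsion O4-C5-N6-C2 is about 175° at the start, -53° at the saddle point and about 15° at the end. At the transition state C3 and C2 straddle the carbonyl plane and lean toward O4.

I check the bonds on the carbonyl carbon. At the saddle point C5-O4 reads 1.21 Å; it is 1.22 Å at the start and 1.22 Å at the end. C5-C1 comes to 1.51 Å in the transition structure, against 1.52 Å at the start and 1.52 Å at the end.

Two notes remain for me. Only one of the two paths over the top was followed. The other concerns the method. The potential imitates ωB97M-V in def2-TZVPD.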